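In `O=[C:5]=[CH:4]Br.C1CCC(C[CH:7]=[O:1])C1>>O=[C:5]1[C@@H:4](Br)[C@@H:7](CC2CCCC2)[O:1]1` the bonds to be made are C4-C7 and C5-O1, and the bonds that lose order are C4-C5 and C7-O1; no bond is drawn as cut. The step drawn here, read from left to right, is a [2+2] cycloaddition of a ketene with a carbonyl compound to a beta-lactone.

The ketene is `O=[C:5]=[CH:4]Br`. An unlabelled oxygen is doubly bonded to C5, C5 is doubly bonded to C4, and C4 carries one bromine atom and one hydrogen. C5 bears no hydrogen and no substituent of its own beyond these two double bonds. The carbonyl compound is `[O:1]=[CH:7]CC1CCCC1`, an aldehyde. C7 is doubly bonded to O1 and carries one hydrogen and one methylene group, and that methylene group is attached to a cyclopentane ring. O1 bears no substituent. The ring carbon attached to the methylene group stands two bonds from C7, and the cyclopentane ring is unchanged as drawn.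

The new C4-C7 bond joins the bromine-bearing end of the ketene to the carbonyl carbon of the aldehyde. The new C5-O1 bond joins the middle carbon of the ketene to the aldehyde oxygen. C4-C5 drops to a single bond, and C7-O1 drops to a single bond. Every atom of the two reactants appears in the product, and no hydrogen moves from one atom to another.

The product is `O=[C:5]1[O:1][C@H:7](CC2CCCC2)[C@@H:4]1Br`, a beta-lactone with a four-membered ring. Going round that ring one meets C5, C4, C7 and O1, and O1 closes back onto C5. C5 keeps its doubly bonded oxygen, which is now the lactone carbonyl group. C4 keeps its bromine atom and its hydrogen, and C7 keeps its hydrogen and its cyclopentylmethyl group. The two substituents of the ring thus stand on neighbouring carbons, C4 and C7. Both of these carbons are drawn as stereocentres of defined configuration in the product, and neither is a stereocentre in the reactants.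

A bond's progress is the share made of its change in Wiberg bond order from end to end of the path; the energies, electronic, in the gas phase, at B3LYP-D3(BJ)/def2-SVP, count from the complex of the two partners. This step's barrier is 20.8 kcal/mol and its reaction energy -29.5 kcal/mol. The saddle point has C4-C7 at 2.32 Å (bond order 0.27) and C5-O1 at 1.78 Å (bond order 0.43). On the mean the two forming bonds have come 34% of their way at the saddle point; the 342 steps of its class computed alike show a median of 34%, eight of ten between 29% and 41%: this step lies inside that span. Of these steps the half with a reaction energy of -30.7 kcal/mol or under has its saddle points at a median of 32%, the other half at 36%: 4 points apart, the more downhill half the less far along, but step by step the tie is weak (a correlation of +0.33 between reaction energy and progress; under +0.50): in this class the two halves do not part clearly; this step is of the less downhill half. Beside two other classes computed alike, from the most downhill on, each with its median reaction energy and the median of how far the bonds have come at its saddle points: an allylboration of an aldehyde, 67 steps: -36.4 kcal/mol, 38%; this step's class, 342 steps: -30.7 kcal/mol, 34%; an ester pyrolysis (syn elimination of an acid from a carboxylic or carbonic ester), 54 steps: +9.6 kcal/mol, 53%. In this step's class the bonds have come within 7 points of the class's median in eight of ten or more of the steps: so much to allow for on a next step of the class.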